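`COC(=O)c1ccc([C:1]2=[C:9](C#N)[C@H:3]3O[C@@H:8]2[CH:7]=[CH:5]3)cc1`

How does this oxygen-bridged ring system come apart, and how high is the climb?

Let us start with the drawing. C1 carries an aryl ring with an ester group at its para position, and C9 carries a cyano group. C1 and C9 are joined by a double bond. C9 is bonded to the bridgehead carbon C3, and C1 is bonded to the bridgehead carbon C8. One oxygen atom links C3 and C8, and C5 and C7 share the second double bond of the skeleton.

The step as drawn is `COC(=O)c1ccc([C:1]2=[C:9](C#N)[C@H:3]3O[C@@H:8]2[CH:7]=[CH:5]3)cc1>>COC(=O)c1ccc([C:1]#[C:9]C#N)cc1.o1[cH:3][cH:5][cH:7][cH:8]1`. The step drawn here, read from left to right, is a retro-Diels-Alder loss of an alkyne from a 7-oxanorbornadiene to a furan.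

Two bonds break, C3-C9 and C8-C1. C1 and C9 leave as an alkyne joined by a triple bond, still bearing the aryl and cyano groups. C3, C5, C7, C8 and the oxygen stay behind as the furan ring, where C3-C5 and C7-C8 are drawn double and C5-C7 is drawn single.

From the structures alone, one would expect the return of the furan ring to ease the barrier. The forecaster reasoned that conjugation with the aryl and cyano groups should help the departing alkyne. It argued that the cyano group would keep C3-C9 short and that the aryl group on C1 would ease the stretching of C8-C1. It concluded that C8-C1 should lengthen ahead of C3-C9. The forecaster pictured a single transition state with no intermediate. It judged that the transition state should be central.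

Now for the calculation: energies are given in electronic energy at B3LYP-D3(BJ)/def2-SVP in the gas phase, unless something else is named, and a barrier is counted from the minimum at the reactant end of the path, and the bond orders are of Wiberg's kind, in the IAO basis.

Take C3-C9 and C8-C1 on the climb: at 3% of the stretch of the path in which the bonds change the electronic energy at B3LYP-D3(BJ)/def2-SVP in the gas phase is 9.7 kcal/mol above the minimum at the reactant end of the path, with C3-C9 at 1.70 Å (bond order 0.85), C8-C1 at 1.62 Å (0.90).

Do these two bonds change together or one after the other? C3-C9 is half changed at 34% of the stretch of the path in which the bonds change, and C8-C1 is half changed at 43% of that stretch. The blind forecast that C8-C1 would change before C3-C9 along the path is one that the numbers lean against: they put C3-C9 ahead, though not by enough on every measure for a firm call. As for the shape of the path, the forecast that the path would run in one stage holds: along the path the bonds change in one stage.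

Where does the transition state lie? The transition state comes at 45% of the stretch of the path in which the bonds change. The blind forecast that the transition state would be central does not hold: judged by how far the bond changes have come, the transition state is late.

How high is that saddle point? The calculation gives a 32.8 kcal/mol barrier in electronic energy above the minimum at the reactant end of the path at B3LYP-D3(BJ)/def2-SVP in the gas phase. Beside it stands a 39.7 kcal/mol barrier in electronic energy above the minimum at the reactant end of the path at ωB97M-V/def2-TZVP//B3LYP-D3(BJ)/def2-SVP in the gas phase. The blind forecast of 30.0 kcal/mol for the barrier in electronic energy above the minimum at the reactant end of the path at B3LYP-D3(BJ)/def2-SVP in the gas phase came out 2.8 kcal/mol too low.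

Look again at C3-C9 and C8-C1: at 49% of the stretch of the path in which the bonds change the electronic energy at B3LYP-D3(BJ)/def2-SVP in the gas phase is 32.6 kcal/mol above the minimum at the reactant end of the path, with C3-C9 at 2.30 Å (bond order 0.27), C8-C1 at 2.10 Å (0.38).

The point at 49% of that stretch is not the path's end: its energy stands 25.1 kcal/mol above the minimum at the product end of the path. The step has a reaction energy of 7.5 kcal/mol in electronic energy between the minima at the two ends of the path at B3LYP-D3(BJ)/def2-SVP in the gas phase.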